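`Fc1ccc([C:1]#[N+:6][O-:9])cc1.[CH:8]#[CH:3]`

Two bonds have to be made, C1-C8 and O9-C3, in the step `Fc1ccc([C:1]#[N+:6][O-:9])cc1.[CH:8]#[CH:3]>>Fc1ccc(-[c:1]2[n:6][o:9][cH:3][cH:8]2)cc1`. As drawn, from left to right, this step is a 1,3-dipolar cycloaddition of a nitrile oxide to an alkyne. C1 carries the fluorinated benzene ring, N6 stands between C1 and O9, and C8 and C3 are the two carbons of the alkyne. In the drawn product, C1, N6, O9, C3 and C8 make up a ring of five atoms. The triple bonds C1-N6 and C8-C3 of the reactants become bonds of that ring. At the saddle point the reacting atoms form a ring of five atoms.

What has to be known about any barrier for this step? To begin with, where the structures come from. The saddle point and the minima on both sides were optimised at B3LYP-D3(BJ)/def2-SVP, and every other level named here is a single point on those geometries. That leaves three open questions. How high is the barrier at each level? How much energy separates the two sides at each level? And how far does each level stand from the level of the geometry?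

Unless something else is named, an energy here is an electronic energy at B3LYP-D3(BJ)/def2-SVP in the gas phase and a barrier is counted from the separated molecules. For the saddle point the calculation gives a barrier of 10.4 kcal/mol at B3LYP-D3(BJ)/def2-SVP in the gas phase, in electronic energy, above the separated molecules. What does the first single point say? Next comes a barrier of 13.1 kcal/mol at B3LYP/6-31G(d)//B3LYP-D3(BJ)/def2-SVP in the gas phase, in electronic energy, above the separated molecules. And the two levels with functionals of other names? One of them yields a barrier of 15.8 kcal/mol at M06-2X/6-311+G(d,p)//B3LYP-D3(BJ)/def2-SVP in the gas phase, in electronic energy, above the separated molecules. The other yields a barrier of 14.4 kcal/mol at ωB97M-V/def2-TZVP//B3LYP-D3(BJ)/def2-SVP in the gas phase, in electronic energy, above the separated molecules.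

Now the two ends of the path, taken level by level in the same order. The calculation starts here from a reaction energy of -82.7 kcal/mol at B3LYP-D3(BJ)/def2-SVP in the gas phase, in electronic energy, between the separate, relaxed molecules of the two sides. The first single point brings a reaction energy of -82.1 kcal/mol at B3LYP/6-31G(d)//B3LYP-D3(BJ)/def2-SVP in the gas phase, in electronic energy, between the separate, relaxed molecules of the two sides. The second brings a reaction energy of -82.2 kcal/mol at M06-2X/6-311+G(d,p)//B3LYP-D3(BJ)/def2-SVP in the gas phase, in electronic energy, between the separate, relaxed molecules of the two sides. The third brings a reaction energy of -85.4 kcal/mol at ωB97M-V/def2-TZVP//B3LYP-D3(BJ)/def2-SVP in the gas phase, in electronic energy, between the separate, relaxed molecules of the two sides.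

There remains the question of the distance between levels, so each barrier is now set against the level of the geometry. For the first single point, in electronic energy in the gas phase, the change from B3LYP-D3(BJ)/def2-SVP to B3LYP/6-31G(d)//B3LYP-D3(BJ)/def2-SVP raises the barrier, counted from the separated molecules, by 2.7 kcal/mol. For the second, in electronic energy in the gas phase, the change from B3LYP-D3(BJ)/def2-SVP to M06-2X/6-311+G(d,p)//B3LYP-D3(BJ)/def2-SVP raises the barrier, counted from the separated molecules, by 5.4 kcal/mol. For the third, in electronic energy in the gas phase, the change from B3LYP-D3(BJ)/def2-SVP to ωB97M-V/def2-TZVP//B3LYP-D3(BJ)/def2-SVP raises the barrier, counted from the separated molecules, by 4.0 kcal/mol.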